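A: The first reaction is drawn as `C[O:6][C:1](=[O:2])/[C:5](N)=[C:11](/N)O>>C[O:6][C:11](N)(O)[C:5](N)=[C:1]=[O:2]`, and the second reaction as `[H]/[N:9]=[CH:12]/C(=O)C[CH:3](C)[NH2:10]>>[H]/[N:10]=[C:3](\C)CC(=O)[CH2:12][NH2:9]`.

B: Of the methoxy shift from an ester carbon to an enol carbon and the double hydrogen shift between an amine end and an imine end, which has the higher barrier, both in electronic energy and as a free energy?

A: Take the first reaction, the methoxy shift. Its reactant is a methyl ester on a short carbon chain. The carbonyl carbon C1 carries the double-bonded oxygen O2 and the methoxy oxygen O6, and its third neighbour is C5. C5 bears an amino group and is joined by a double bond to C11. C11 bears another amino group and a hydroxyl group.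

B: That makes C11 the enol carbon, with nitrogen on it as well. Walk me through O6.

A: O6 stays bonded to its methyl group and changes carbon. C11-O6 forms and C1-O6 breaks in the same step. The methoxy group passes from the carbonyl carbon across C5 to the enol carbon.

B: Now the carbon chain, C1, C5 and C11.

A: C11-C5 drops to a single bond, and C1-C5 rises to a double bond. C5 keeps its amino group and stands between the same two carbons throughout.

B: Then C1 has lost its methoxy group, and C11 has gained one. Name what stands at the end.

A: C1 now has two double bonds, to C5 and to O2, and that end of the molecule is a ketene. C11 has four single bonds, to O6, to its amino group, to its hydroxyl group and to C5. A ketene and a carbon bearing three heteroatoms are there at the end; the ester and the carbon-carbon double bond of the enol are gone.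

B: Show me the ring at the transition state, with O2 in mind.

A: C1, C5, C11 and O6 make a ring of four atoms there, and O2 stands outside it.

B: The hydroxyl group on C11 keeps its hydrogen, and so do both amino groups and the methyl group on O6.

A: Now the second reaction, the double hydrogen shift. Its reactant is an open chain with a nitrogen at each end. At one end stands an imine, C12 doubly bonded to N9, and each of these two atoms carries one hydrogen. C12 is joined to a ketone carbonyl, and a methylene group links that carbonyl to C3. C3 bears a methyl group, the hydrogen H3 and the amine nitrogen N10. N10 carries H10 and one further hydrogen.

B: The ketone carbonyl and the methylene group between C12 and C3 only link the two ends. Stay with H3 and H10.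

A: H3 leaves C3 for C12, and H10 leaves N10 for N9. C3-H3 and N10-H10 break, while C12-H3 and N9-H10 form. That makes two bonds formed and two broken, all four to hydrogen.

B: The two carbon-nitrogen bonds next.

A: C3-N10 rises to a double bond, and C12-N9 drops to a single bond. N10 is now the imine nitrogen, on a carbon that still bears the methyl group. N9 is now an amino group, on C12, which has become a methylene carbon next to the ketone.

B: The ring at the transition state runs through H3 and H10.

A: C3, N10, H10, N9, C12 and H3 make a ring of six atoms there.

B: Put the drawings next to each other. Each product is an isomer of its reactant, and each reactant is an open chain.

A: In the methoxy shift an oxygen group crosses between two carbons, and in the double hydrogen shift two hydrogens cross between the two ends of a chain. The methoxy shift ends in a new kind of group, the ketene, where the ester stood. The double hydrogen shift ends with an imine, a ketone and an amine, the kinds of group its reactant already held, with imine and amine on swapped ends. Both chains carry nitrogen and oxygen. Side by side, in the second reaction a hydrogen is among the atoms whose bonds form or break, in the first reaction none is; both start from one molecule and end as one; the two are paired because their electronic barriers lie within 5.0 kcal/mol, their heavy atoms within three, they share no molecule and are not of one class.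

B: Count the bonds to hydrogen in the methoxy compound: three on the methyl group, four on the two amino groups, one on the hydroxyl group. That comes to eight.

A: The imine chain has one on N9, one on C12, two on the methylene carbon, one on C3, three on the methyl group and two on N10, which comes to ten. All barriers here stand at ωB97M-V/def2-TZVP on geometries from B3LYP-D3(BJ)/def2-SVP in the gas phase; each barrier is counted from the minimum at the reactant end of the path. A frequency calculation at B3LYP-D3(BJ)/def2-SVP gives the zero-point and thermal terms; the temperature is 298.15 K. For the first reaction, in kcal/mol: 48.9 in electronic energy, 46.8 with zero-point energy, 46.7 as an enthalpy, 47.3 as a free energy (harmonic, 1 atm), 47.1 as a free energy (low modes after Grimme, 1 M). From electronic energy to free energy, the second reaction's barrier in kcal/mol reads 46.9 (electronic energy), 42.3 (zero-point energy added), 41.6 (enthalpy), 43.6 (free energy, harmonic, 1 atm), 43.3 (free energy, low modes after Grimme, 1 M).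

B: Each drawing keeps its carbon chain from left to right, with every carbon-carbon bond in place.

A: From 1 atm to 1 M neither free-energy barrier moves: in each reaction one species becomes one saddle point. What is left of the last step once the standard state is set aside, -0.2 in the first reaction and -0.3 kcal/mol in the second, is the low modes' treatment after Grimme. The first reaction's barrier is the higher in both: by 2.0 kcal/mol in electronic energy and by 3.8 kcal/mol in free energy (low modes after Grimme, 1 M), a gap wider by 1.8 kcal/mol. Zero-point energy gives +2.5, the step to enthalpy +0.6, the step to free energy -1.4 and the last step +0.1 kcal/mol to the first reaction's barrier less the second's: in sum +1.8 kcal/mol, from +2.0 kcal/mol in electronic energy to +3.8 kcal/mol in free energy (low modes after Grimme, 1 M); a plus raises the first reaction's barrier against the second's. The largest of the four parts is that of zero-point energy; among pairs of this kind (a hydrogen at the changing bonds in one reaction alone; both from one molecule to one) drawn as this one is, computed alike, in which one step leads at all, it is that step in 74 of every 100; the parts of zero-point energy and of the step to free energy have opposite signs. Adding zero-point energy moves the second reaction's barrier by -4.6 and the first reaction's by -2.1 kcal/mol: the second reaction's step is the lower by 2.5 kcal/mol.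

B: C3-H3 breaks at the carbon that bears the methyl group and N10, at the other end of the chain from C12.

A: In the calculation, above 2,500 cm-1 the first reaction has eight modes in the reactant and eight at the saddle point, the second ten and eight; in both the first count equals the number of bonds to hydrogen atoms; C3-H3 and N10-H10, the two bonds to hydrogen that break in the second reaction, stand beside two such modes that are missing at its saddle point; the first reaction has no bond to hydrogen that breaks and keeps every such mode.

B: Both drawings carry a methyl group and amino groups, each with its bonds to hydrogen.

A: Sorted into the stretches of the bonds to hydrogen and everything else, of the two zero-point steps the modes above 2,500 cm-1 give +0.1 in the first reaction and -9.2 kcal/mol in the second, 9.3 kcal/mol apart, the lower in the second reaction; all other modes together give -2.2 in the first and +4.6 kcal/mol in the second.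

B: In the product of the double hydrogen shift, the former H3 sits on C12 and the former H10 sits on N9.

A: In our pair of the methoxy shift and the double hydrogen shift, as in 79 of 100 pairs of this kind, the reaction with a hydrogen among the atoms whose bonds form or break has the lower zero-point step; this share is counted over all pairs of the kind, and asks only which zero-point step is the lower. The modes above 2,500 cm-1 are the stretches of the bonds to hydrogen; in the second reaction the two bonds to hydrogen that break have no such stretch at the saddle point, and these stretches' zero-point energy comes off the barrier; the modes above 2,500 cm-1 put 9.3 kcal/mol between the two zero-point steps, and all other modes together take back 6.8 kcal/mol of it.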